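`O=[C:4]1[CH:8]=[C:6](c2ccccn2)[C@@H:9]1F`

Look at the ring. It has four carbons: the ketone carbon C4, then C8 with one hydrogen, then C6 with the pyridyl group, then C9 with fluorine. The fluorine sits right next to the carbonyl carbon. The pyridine ring is joined to the alkene carbon through the carbon beside its nitrogen.

The step as drawn is `O=[C:4]1[CH:8]=[C:6](c2ccccn2)[C@@H:9]1F>>O=[C:4]=[CH:8]/[C:6](c1ccccn1)=[CH:9]/F`. The step drawn here, read from left to right, is an electrocyclic ring opening of a cyclobutenone to a vinylketene. Reading across, C4-C9 breaks, C4-C8 rises to a double bond, C6-C9 rises to a double bond, and C8-C6 drops to a single bond. C4 ends up as the middle carbon of the ketene, with double bonds to oxygen and to C8.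

The forecaster reasoned that the fluorine on C9 rotates outward during the opening. It reasoned that a lone-pair substituent turning that way eases the break and brings the barrier below that of a bare cyclobutenone. The forecaster thought that a real sigma bond must still be broken and a cumulated system built. The pyridyl group on C6 should conjugate with the open form and should help the delocalized transition state somewhat. On the reaction energy the forecaster reasoned that the opening trades a sigma bond for a pi bond and builds a ketene of limited stability. It expected the pyridyl group and the outward fluorine to push the balance toward the open form. It expected the open form to end uphill all the same.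

How high is the climb? What follows is electronic energy at ωB97M-V/def2-TZVP on geometries from B3LYP-D3(BJ)/def2-SVP in the gas phase wherever nothing else is named, with each barrier counted from the reactant at its lowest located minimum. The calculation finds a 26.0 kcal/mol barrier in electronic energy above the reactant at its lowest located minimum at ωB97M-V/def2-TZVP//B3LYP-D3(BJ)/def2-SVP in the gas phase. On the height of that climb, the blind forecast of 27.0 kcal/mol for the barrier in electronic energy above the reactant at its lowest located minimum at ωB97M-V/def2-TZVP//B3LYP-D3(BJ)/def2-SVP in the gas phase was 1.0 kcal/mol too high, which counts as a hit.

One saddle point can be quoted several ways, and each way is correct. Zero-point energy comes in next, and the step shows a 24.3 kcal/mol barrier in electronic energy with zero-point energy above the reactant at its lowest located minimum at ωB97M-V/def2-TZVP//B3LYP-D3(BJ)/def2-SVP in the gas phase. The enthalpy of activation is the difference in heat content between the saddle point and the reactant, with vibrations and thermal motion included. This step has a 24.3 kcal/mol barrier in enthalpy above the reactant at its lowest located minimum at ωB97M-V/def2-TZVP//B3LYP-D3(BJ)/def2-SVP in the gas phase. Free energy is the kind to look at now, and here the step has a 24.4 kcal/mol barrier in free energy (harmonic, 1 atm) above the reactant at its lowest located minimum at ωB97M-V/def2-TZVP//B3LYP-D3(BJ)/def2-SVP in the gas phase. Going from electronic energy to free energy (harmonic, 1 atm) at B3LYP-D3(BJ)/def2-SVP in the gas phase lowers the barrier, counted from the reactant at its lowest located minimum, by 1.5 kcal/mol. With the low modes after Grimme, the step shows a 24.4 kcal/mol barrier in free energy (low modes after Grimme, 1 atm) above the reactant at its lowest located minimum at ωB97M-V/def2-TZVP//B3LYP-D3(BJ)/def2-SVP in the gas phase. Going from electronic energy to free energy (low modes after Grimme, 1 atm) at B3LYP-D3(BJ)/def2-SVP in the gas phase lowers the barrier, counted from the reactant at its lowest located minimum, by 1.6 kcal/mol. A change of standard state brings a 24.4 kcal/mol barrier in free energy (harmonic, 1 M) above the reactant at its lowest located minimum at ωB97M-V/def2-TZVP//B3LYP-D3(BJ)/def2-SVP in the gas phase. With the low modes after Grimme as well, the same change brings a 24.4 kcal/mol barrier in free energy (low modes after Grimme, 1 M) above the reactant at its lowest located minimum at ωB97M-V/def2-TZVP//B3LYP-D3(BJ)/def2-SVP in the gas phase.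

Where does the step lead? The path ends with a reaction energy in electronic energy between the minima at the two ends of the path at ωB97M-V/def2-TZVP//B3LYP-D3(BJ)/def2-SVP in the gas phase that comes to 2.6 kcal/mol. The two sides show a reaction energy in electronic energy between the separate, relaxed molecules of the two sides at ωB97M-V/def2-TZVP//B3LYP-D3(BJ)/def2-SVP in the gas phase that comes to 2.6 kcal/mol. The geometry method has a reaction energy in electronic energy between the minima at the two ends of the path at B3LYP-D3(BJ)/def2-SVP in the gas phase that comes to -2.3 kcal/mol. The blind forecast of 4.0 kcal/mol for the reaction energy in electronic energy between the separate, relaxed molecules of the two sides at ωB97M-V/def2-TZVP//B3LYP-D3(BJ)/def2-SVP in the gas phase was 1.4 kcal/mol too high, which counts as a hit.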